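Two small molecules go in, as drawn: `OC[C:3]#[CH:5].C[S:1][OH:2]>>C[S@:1](/[CH:5]=[CH:3]/CO)=[O:2]`. On the alkyne, C5 is the end carbon and carries one hydrogen, while C3 carries the hydroxymethyl group. On the other partner, sulfur S1 carries a methyl group and O2, and O2 carries the hydrogen H2. Two bonds form, C3-H2 and C5-S1, and O2-H2 breaks. C3-C5 is drawn triple on the left and double on the right, and S1-O2 goes from single to double.

The step drawn here, read from left to right, is a syn addition of a sulfenic acid to an alkyne over five centres, giving the vinyl sulfoxide.

As a synthetic chemist, I want one figure for the height of this pass. How high is it? Which kind of energy is that height quoted in, and which starting point is it counted from?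

For the baseline, energies are given in electronic energy at ωB97M-V/def2-TZVP//B3LYP-D3(BJ)/def2-SVP in the gas phase and a barrier is counted from the separated molecules, unless something else is named. On that footing the step has a 13.0 kcal/mol barrier in electronic energy above the separated molecules at ωB97M-V/def2-TZVP//B3LYP-D3(BJ)/def2-SVP in the gas phase. Zero-point energy comes in next, for a 12.1 kcal/mol barrier in electronic energy with zero-point energy above the separated molecules at ωB97M-V/def2-TZVP//B3LYP-D3(BJ)/def2-SVP in the gas phase. Enthalpy brings an 11.3 kcal/mol barrier in enthalpy above the separated molecules at ωB97M-V/def2-TZVP//B3LYP-D3(BJ)/def2-SVP in the gas phase. The move to free energy, with every mode treated as harmonic, gives a 24.0 kcal/mol barrier in free energy (harmonic, 1 atm) above the separated molecules at ωB97M-V/def2-TZVP//B3LYP-D3(BJ)/def2-SVP in the gas phase. The low modes are the next choice, and Grimme's handling of them yields a 24.3 kcal/mol barrier in free energy (low modes after Grimme, 1 atm) above the separated molecules at ωB97M-V/def2-TZVP//B3LYP-D3(BJ)/def2-SVP in the gas phase.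

The pressure behind those free energies is one more choice. The standard state for a dissolved species is a set concentration, a mole per litre, whereas a gas standard state is a set pressure. With the harmonic treatment, that change of standard state gives a 22.1 kcal/mol barrier in free energy (harmonic, 1 M) above the separated molecules at ωB97M-V/def2-TZVP//B3LYP-D3(BJ)/def2-SVP in the gas phase. With Grimme's treatment, the calculation arrives at a 22.4 kcal/mol barrier in free energy (low modes after Grimme, 1 M) above the separated molecules at ωB97M-V/def2-TZVP//B3LYP-D3(BJ)/def2-SVP in the gas phase.

Every figure so far starts from the two molecules kept apart. The path has a second possible start, the complex of the two partners. Measured from there, the step has an 18.6 kcal/mol barrier in electronic energy above the complex of the two partners at ωB97M-V/def2-TZVP//B3LYP-D3(BJ)/def2-SVP in the gas phase.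

The gap between the two starting points deserves a figure of its own. Counted from the complex of the two partners the barrier in electronic energy at B3LYP-D3(BJ)/def2-SVP in the gas phase is 9.6 kcal/mol higher than counted from the separated molecules. Keep basis-set superposition in mind: with a double-zeta basis, partners that sit close use each other's basis functions, so the complex and the saddle point both come out a few kcal/mol too low relative to the separated molecules.

That leaves the place where the step ends up. The step has a reaction energy that comes to -27.2 kcal/mol in electronic energy between the minima at the two ends of the path at ωB97M-V/def2-TZVP//B3LYP-D3(BJ)/def2-SVP in the gas phase. The path shows a reaction energy that comes to -18.6 kcal/mol in electronic energy between the minima at the two ends of the path at B3LYP-D3(BJ)/def2-SVP in the gas phase.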